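The question: how high is the barrier of the step `C[C@@H:8]1[CH:7]=[C:1](c2ccccc2)[CH2:2][O:3][C:4]1=O>>C/[CH:8]=[CH:7]/[C:1](c1ccccc1)=[CH2:2].O=[C:4]=[O:3]`, and what does its transition state look like?

The forecaster could see the structures, the bonds that change, the level and the medium, and it could see no number of the calculation. As drawn, from left to right, this step is a retro-hetero-Diels-Alder loss of carbon dioxide from a 3,6-dihydro-2-pyranone to a diene. The ring of the reactant has six atoms: C8, C7, C1, C2, O3 and C4. C4 carries the carbonyl oxygen, C8 the methyl group and C1 the phenyl group, and C2 is the methylene carbon between C1 and O3. C8-C4 and C2-O3 break. C8-C7 and C1-C2 each rise to a double bond, and C7-C1 drops to a single bond. O3-C4 rises to a double bond in the carbon dioxide that leaves.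

The forecaster reasoned that C8-C4 and C2-O3 would break at once. It reasoned that the stability of carbon dioxide should lower the barrier. It expected the phenyl group on C1 to delocalize what builds up at that end of the new diene (mistakenly, since a charge or radical on the end carbon C2 spreads to C7 and not into the phenyl group), and it expected the methyl group on C8 to stabilize the other end. The forecaster expected C8-C4 to be stretched more than C2-O3 at the transition state. The forecaster reasoned that C2-O3 should be the stiffer bond and should keep some polar bonding for longer, while C8-C4 should be helped along by the methyl-bearing centre. The forecaster expected a transition state roughly midway along the path, neither very early nor late. The forecaster guessed a figure for the barrier and for each of the two stretched bonds.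

The calculation takes these points in turn. What follows is electronic energy at ωB97M-V/def2-TZVP on geometries from B3LYP-D3(BJ)/def2-SVP in the gas phase wherever nothing else is named, with each barrier counted from the minimum at the reactant end of the path. For this step the calculation gives a barrier in electronic energy above the minimum at the reactant end of the path at ωB97M-V/def2-TZVP//B3LYP-D3(BJ)/def2-SVP in the gas phase that comes to 45.3 kcal/mol. The blind forecast of 40.0 kcal/mol for the barrier in electronic energy above the minimum at the reactant end of the path at ωB97M-V/def2-TZVP//B3LYP-D3(BJ)/def2-SVP in the gas phase was 5.3 kcal/mol too low. The step as a whole comes with a reaction energy of -1.1 kcal/mol in electronic energy between the minima at the two ends of the path at ωB97M-V/def2-TZVP//B3LYP-D3(BJ)/def2-SVP in the gas phase.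

The next question is the geometry of the ring bonds that break. The ring has C8-C4 at 1.53 Å at the reactant end of the path and C8-C4 at 1.84 Å at the transition state. The forecast of 2.25 Å for C8-C4 was 0.41 Å too long. The other breaking bond appears as C2-O3 at 1.43 Å at the reactant end of the path and C2-O3 at 2.12 Å at the transition state. The forecast of 2.05 Å for C2-O3 was 0.07 Å too short, which counts as a hit. The guess that C8-C4 would be stretched more than C2-O3 does not hold. The optimised saddle point has a single imaginary frequency of 603i cm-1, and of the stretching of the two breaking bonds in the imaginary mode, C8-C4 makes up 65%.

What remains is the electronic side of the same structure. By bond order is meant the Wiberg bond order in the IAO basis, by charge the IAO charge, at B3LYP-D3(BJ)/def2-SVP. The two breaking bonds show a C8-C4 bond order of 0.55 at the transition state and a C2-O3 bond order of 0.31. The two bonds of the diene that rise in order stand at a C8-C7 bond order of 1.31 and a C1-C2 bond order of 1.44. The two remaining bonds that change stand at an O3-C4 bond order of 1.53 and a C7-C1 bond order of 1.38.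

How far along the path does this structure stand? The path has a single stage, and along the path C8-C4 lags behind C2-O3. C8-C4 has covered 42% of the way to its product bond order at the transition state, and C2-O3 has covered 67% of the way to its product bond order. The two breaking bonds have made 54% of their change in bond order on average. The structure has a synchronicity of 0.77 at the transition state. The blind forecast that the transition state would be central holds: this is a central transition state.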